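Look at the step as drawn: `CO[C:3](=[O:1])[CH-:7][N+:2]#[C:5]c1ccc(C(F)(F)F)cc1>>CO[c:3]1[o:1][c:5](-c2ccc(C(F)(F)F)cc2)[n:2][cH:7]1`. Start on the left. C3 is the carbonyl carbon of a methyl ester: it carries the methoxy group and a double bond to O1. Beside it stands C7, which bears one hydrogen and the negative formal charge. C7 is joined to N2, which bears the positive formal charge, and N2 is tied by a triple bond to C5. C5 carries a benzene ring, and that ring holds a trifluoromethyl group para to C5.

What has to change? On the right, O1, C3, C7, N2 and C5 make up a five-membered ring. Read the two sides against each other: C5-O1 forms, C3-O1 drops to a single bond, N2-C5 drops from a triple to a double bond, and C7-C3 gains double-bond character.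

The step drawn here, read from left to right, is a ring closure of a C-acyl nitrile ylide to an oxazole.

So how high is the climb to the saddle point? Is that figure a single one, or does it shift with the kind of energy, the level and the medium? You need a convention before you can answer: unless something else is named, barriers are counted from the reactant at its lowest located minimum and given in electronic energy, in the gas phase, at ωB97M-V/def2-TZVP//B3LYP-D3(BJ)/def2-SVP. On that footing, the calculation gives a barrier of 5.8 kcal/mol at ωB97M-V/def2-TZVP//B3LYP-D3(BJ)/def2-SVP in the gas phase, in electronic energy, above the reactant at its lowest located minimum. Keep that figure as your reference.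

Now walk through the kinds of energy. Bring in zero-point energy and you reach a barrier of 5.5 kcal/mol at ωB97M-V/def2-TZVP//B3LYP-D3(BJ)/def2-SVP in the gas phase, in electronic energy with zero-point energy, above the reactant at its lowest located minimum.

What about enthalpy? The enthalpy of activation is the heat content of the saddle point minus that of the reactant, with zero-point and thermal energy included at constant pressure. For this ring closure you find a barrier of 4.9 kcal/mol at ωB97M-V/def2-TZVP//B3LYP-D3(BJ)/def2-SVP in the gas phase, in enthalpy, above the reactant at its lowest located minimum.

The harmonic treatment yields a barrier of 6.0 kcal/mol at ωB97M-V/def2-TZVP//B3LYP-D3(BJ)/def2-SVP in the gas phase, in free energy (harmonic, 1 atm), above the reactant at its lowest located minimum. Change the standard state and you have a barrier of 6.0 kcal/mol at ωB97M-V/def2-TZVP//B3LYP-D3(BJ)/def2-SVP in the gas phase, in free energy (harmonic, 1 M), above the reactant at its lowest located minimum. Turn to the treatment of the low modes and you reach a barrier of 5.9 kcal/mol at ωB97M-V/def2-TZVP//B3LYP-D3(BJ)/def2-SVP in the gas phase, in free energy (low modes after Grimme, 1 atm), above the reactant at its lowest located minimum. Its partner at the other standard state is a barrier of 5.9 kcal/mol at ωB97M-V/def2-TZVP//B3LYP-D3(BJ)/def2-SVP in the gas phase, in free energy (low modes after Grimme, 1 M), above the reactant at its lowest located minimum.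

Now keep the geometries and change the method. What do the four levels give side by side? On the geometries optimised at B3LYP-D3(BJ)/def2-SVP, the saddle point's and those of the minima on both sides, the barrier in electronic energy above the reactant at its lowest located minimum in the gas phase comes to 6.0 kcal/mol at B3LYP-D3(BJ)/def2-SVP, 5.7 kcal/mol at PBE0-D3(BJ)/def2-SVP, 7.3 kcal/mol at ωB97X-D/def2-TZVP and 5.8 kcal/mol at ωB97M-V/def2-TZVP. Set two of them against the geometry's own level. In one comparison, from B3LYP-D3(BJ)/def2-SVP to PBE0-D3(BJ)/def2-SVP//B3LYP-D3(BJ)/def2-SVP the barrier, counted from the reactant at its lowest located minimum, moves by 0.3 kcal/mol: the two values count as about the same; both barriers are in electronic energy in the gas phase. In the other, from B3LYP-D3(BJ)/def2-SVP to ωB97X-D/def2-TZVP//B3LYP-D3(BJ)/def2-SVP the barrier, counted from the reactant at its lowest located minimum, rises by 1.3 kcal/mol; both barriers are in electronic energy in the gas phase.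

And the medium? Take one solvent under two models. Under the first, the barrier, counted from the reactant at its lowest located minimum, rises by 1.5 kcal/mol on the way from the gas phase into a conductor-like polarizable continuum model of acetonitrile, at B3LYP-D3(BJ)/def2-SVP, in electronic energy. Under the second, the barrier, counted from the reactant at its lowest located minimum, rises by 1.5 kcal/mol on the way from the gas phase into the SMD (solvation model based on density) continuum model of acetonitrile, at B3LYP-D3(BJ)/def2-SVP, in electronic energy. Then take another solvent, again under both. Here the first model gives this result: the barrier, counted from the reactant at its lowest located minimum, moves by 0.8 kcal/mol on the way from the gas phase into a conductor-like polarizable continuum model of toluene, at B3LYP-D3(BJ)/def2-SVP, in electronic energy: the two values count as about the same. With the second, the barrier, counted from the reactant at its lowest located minimum, rises by 1.2 kcal/mol on the way from the gas phase into the SMD (solvation model based on density) continuum model of toluene, at B3LYP-D3(BJ)/def2-SVP, in electronic energy.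

Where does the step lead? The step has a -23.8 kcal/mol reaction energy at B3LYP-D3(BJ)/def2-SVP in the gas phase, in electronic energy, between the minima at the two ends of the path. It also has a -30.4 kcal/mol reaction energy at ωB97M-V/def2-TZVP//B3LYP-D3(BJ)/def2-SVP in the gas phase, in electronic energy, between the minima at the two ends of the path.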